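Question: which bonds change in the step `CC(C)O[CH2:2]/[CH:4]=[CH:9]\[CH:3]=[CH2:8]>>CC(C)O/[CH:2]=[CH:4]\[CH:9]=[CH:3]/[CH3:8]`, and what barrier does it have?

H2-C8 has to be made and H2-C2 has to be broken. The step drawn here, read from left to right, is a [1,5]-sigmatropic hydrogen shift.

The reactant, `[CH2:8]=[CH:3]/[CH:9]=[CH:4]\[CH2:2]OC(C)C`, is a neutral open-chain ether. Its oxygen carries an isopropyl group on one side and C2 on the other. C2 is a methylene carbon bearing H2, a second hydrogen, the ether oxygen and C4. The chain of five carbons runs C2, C4, C9, C3, C8 without a branch, and it holds a conjugated diene: C4 and C9 are joined by a double bond, C9 and C3 by a single bond, C3 and C8 by a double bond. C4, C9 and C3 bear one hydrogen each, and C8 is the methylene end of the diene. The double bond between C4 and C9 is drawn cis, with C2 and C3 on the same side of it.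

H2 passes from C2, one end of this chain, to C8, the other end. Along the chain, C2-C4 rises to a double bond, C4-C9 drops to a single bond, C9-C3 rises to a double bond, and C3-C8 drops to a single bond. The isopropyl group and both carbon-oxygen bonds take no part in these changes.

In the product, `[CH3:8]/[CH:3]=[CH:9]\[CH:4]=[CH:2]/OC(C)C`, the new bond H2-C8 stands on C8, now a methyl carbon. C2 now bears one hydrogen and is a doubly bonded carbon on the ether oxygen, and both double bonds, C2-C4 and C9-C3, are drawn cis.

Both barriers are electronic energies in the gas phase, counted from the reactant at its lowest located minimum, on geometries from B3LYP-D3(BJ)/def2-SVP. This step's barrier is 36.3 kcal/mol at B3LYP/def2-SVP and 34.7 kcal/mol at B3LYP-D3(BJ)/def2-SVP: it moves by -1.6 kcal/mol. Of its class 502 steps are computed alike: for them that move has a median of -1.2 kcal/mol, and eight of ten lie between -2.9 kcal/mol and +0.6 kcal/mol: this step lies inside that span. In eight of ten or more of these steps the class's median, added to the barrier at B3LYP/def2-SVP, gave the barrier at B3LYP-D3(BJ)/def2-SVP to within 1.8 kcal/mol: on a next step of the class computed alike allow for that much. For this step too the sum came within the allowance: 35.1 kcal/mol, 0.4 kcal/mol from its barrier at B3LYP-D3(BJ)/def2-SVP.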